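Read as drawn, the six-membered ring of `CO[C:3]1=[CH:9]CCCC1=O` carries a methoxy group on C3, and C3 is bonded to the ketone carbon, while C9, across the double bond from C3, bears one hydrogen. This molecule meets either `N#C[C:2]#[N+:8][O-:5]` or `[O-:5][N+:8]#[C:2]Br`, and the two differ only in the group on C2: cyano in one member, bromo in the other. In both members two bonds form, C2-C3 and O5-C9, while C3-C9 drops to a single bond and C2-N8 drops to a double bond. The reacting atoms form a ring of five atoms at the transition state. The varied group sits directly on C2, an atom that gains a bond.

From these structures the forecaster reasoned that a cyano group would pull density from C2 through induction and conjugation, and that this would suit bonding to the methoxy-bearing C3. Bromine was thought to sharpen C2 less, since its lone pairs would push density back. The forecaster reasoned that the size of bromine would weigh against it at the new quaternary centre. The forecaster expected the cyano member to have the lower barrier, and it guessed the size of the gap.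

Barriers are counted from the separated molecules; unless something else is named they are given in electronic energy, in the gas phase, at ωB97M-V/def2-TZVP//B3LYP-D3(BJ)/def2-SVP. The blind forecast that the cyano member would have the lower barrier does not hold: the barrier in electronic energy above the separated molecules at ωB97M-V/def2-TZVP//B3LYP-D3(BJ)/def2-SVP in the gas phase for the cyano member, 15.2 kcal/mol, is higher than that for the bromo member, 12.2 kcal/mol. As for the size of the gap, the blind forecast of 2.5 kcal/mol for the gap by which the cyano member would lie below the other, both barriers taken in electronic energy above the separated molecules at ωB97M-V/def2-TZVP//B3LYP-D3(BJ)/def2-SVP in the gas phase, came out 5.5 kcal/mol too large. In the calculation, the barrier in electronic energy above the separated molecules at ωB97M-V/def2-TZVP//B3LYP-D3(BJ)/def2-SVP in the gas phase of the bromo member lies 3.0 kcal/mol below that of the cyano member. Beside this stands a second pair of barriers: the barrier in electronic energy above the separated molecules at B3LYP-D3(BJ)/def2-SVP in the gas phase for the bromo member, 7.0 kcal/mol, is lower than that for the cyano member, 10.3 kcal/mol. Where the step ends, the calculation finds that the reaction energy in electronic energy between the separate, relaxed molecules of the two sides at ωB97M-V/def2-TZVP//B3LYP-D3(BJ)/def2-SVP in the gas phase for the cyano member, -45.3 kcal/mol, is higher than that for the bromo member, -48.8 kcal/mol.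

The transition states come next. The bond orders are of Wiberg's kind, in the IAO basis and the charges are IAO charges, at B3LYP-D3(BJ)/def2-SVP. The transition state is early in both members. On the two new bonds, the two members are about the same in the share of its change in bond order that C2-C3 has made, the share of its change in bond order that O5-C9 has made and the charge on C3, all at the transition state. Within the cyano member, O5-C9 and C2-C3 are about equally far along at the transition state of the cyano member.

The charges on the reacting atoms remain, and the atom that holds the varied group is the place to begin. The charge on C2 at the transition state of the bromo member, -0.14 e, is more negative than that at the transition state of the cyano member, -0.05 e. At C9, the partner of O5 in the new bond, the charge on C9 at the transition state of the bromo member, -0.12 e, is more negative than that at the transition state of the cyano member, -0.08 e. The oxygen end of the forming ring comes next. The charge on O5 at the transition state of the cyano member, -0.26 e, is more positive than that at the transition state of the bromo member, -0.32 e.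

Does the charge on O5 at the transition state go along with the barrier here?

In this pair the lower barrier in electronic energy above the separated molecules at ωB97M-V/def2-TZVP//B3LYP-D3(BJ)/def2-SVP in the gas phase goes with the more negative charge on O5 at the transition state.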